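The three-atom chain `[CH:9]#[N+:3][CH2-:5]` ends at C9, which carries one hydrogen, and at C5, a methylene end with a formal negative charge; N3 stands between them and bears the formal positive charge. Its partner `C[C:4]#[C:7]C(F)(F)F` is an alkyne with a methyl group on C4 and a trifluoromethyl group on C7. The two ends of this alkyne differ. Two orientations of the partners can therefore be drawn. The whole reaction is drawn as `[CH:9]#[N+:3][CH2-:5].C[C:4]#[C:7]C(F)(F)F>>C[C:4]1=[C:7](C(F)(F)F)[CH:9]=[N:3][CH2:5]1`. This orientation joins C9 to C7, the carbon with the trifluoromethyl group, and joins C5 to C4, the carbon with the methyl group. Two bonds thus form in the same step, C9-C7 and C5-C4, and none breaks. C7-C4, drawn triple in the alkyne, is drawn double in the product, and it keeps the methyl and trifluoromethyl groups on its two carbons. The carbon-nitrogen triple bond of the chain likewise appears as a double bond in the product, and the formal charges are gone. N3-C5 is a single bond as drawn on both sides. The product is a neutral five-membered ring with one carbon-carbon and one carbon-nitrogen double bond. Around this ring the sequence runs C4, C7, C9, N3, C5 and back to C4, so the carbon with the methyl group stands next to the methylene carbon, and the carbon with the trifluoromethyl group stands next to C9. Every hydrogen and fluorine stays on the atom that carries it in the drawing. How high is the barrier on the way to this ring? Energies are electronic, at B3LYP-D3(BJ)/def2-SVP; the barrier is counted from the complex of the two partners; each number in a solvent rests on single points at the gas-phase geometries and is set against the gas phase; 0.5 kcal/mol or less counts as about the same. For the joining of C9 and C5 to the alkyne carbons, the calculation finds a barrier of 9.8 kcal/mol in the gas phase. Acetonitrile lowers the barrier by 1.0 kcal/mol in the conductor-like model and lowers it by 1.5 kcal/mol in SMD. Toluene lowers the barrier by 0.5 kcal/mol in the conductor-like model and lowers it by 0.8 kcal/mol in SMD: the first counts as about the same as in the gas phase. Between the two solvents in the conductor-like model the barrier differs by 0.5 kcal/mol, which counts as about the same. The charges are IAO charges. The five labelled atoms are C9, N3 and C5 of the chain and C4 and C7 of the alkyne; C9-C7 and C5-C4 form at them, and C7-C4 is drawn triple on one side of the reaction and double on the other. At the transition state the labelled atoms bear 0.21 e less charge, signs aside, than at the reactant end of the path. In every 100 steps computed alike whose labelled atoms bear over 0.10 e less charge, signs aside, at the transition state, acetonitrile in the conductor-like model lowers the barrier in 31, raises it in 32 and leaves it about the same in 37: this step belongs to the 31 with the lower barrier; in SMD acetonitrile lowers this step's barrier.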